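`CC(=O)[N-:5]/[N+:4](C)=[N:9]/C.c1cncc([C:1]#[CH:8])c1`

Look first at what the drawings give you. The three-nitrogen partner `C/[N:9]=[N+:4](\C)[N-:5]C(C)=O` carries a negative charge and an acetyl group on N5, a positive charge and a methyl group on N4, and a methyl group on N9. The alkyne has a hydrogen on C8 and a pyridyl ring on C1. Two bonds must form: N9-C8 forms and N5-C1 forms, while N9-N4 drops to a single bond and C1-C8 drops to a double bond. The atoms N5, N4, N9, C8 and C1 close a ring of five.

What has been changed? In `[CH:8]#[C:1]c1cccnc1` a 3-pyridyl group sits on C1, and in `C#Cc1ccccn1` a 2-pyridyl group sits there. The change therefore stands on an atom that gains a bond, and the ring nitrogen moves by one position within the group.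

What would you expect from that? The forecaster reasoned that the filled orbital of the three-nitrogen partner should feed the empty orbital of the alkyne. The forecaster expected a 2-pyridyl group to pull electron density from C1 more strongly than a 3-pyridyl group. That should put the empty orbital of the 2-pyridyl alkyne lower. The forecaster judged that a mild attractive contact of the ring nitrogen with the methyl groups on N4 and N9 would add to this. The forecaster concluded that the 2-pyridyl member would have the lower barrier, and it guessed the size of the gap.

Barriers are counted from the separated molecules; unless something else is named they are given in electronic energy, in the gas phase, at ωB97M-V/def2-TZVP//B3LYP-D3(BJ)/def2-SVP. Which member sits where? The blind forecast that the 2-pyridyl member would have the lower barrier holds: the barrier in electronic energy above the separated molecules at ωB97M-V/def2-TZVP//B3LYP-D3(BJ)/def2-SVP in the gas phase for the 3-pyridyl member, 14.5 kcal/mol, is higher than that for the 2-pyridyl member, 12.3 kcal/mol. How far apart do the two barriers stand? The barrier in electronic energy above the separated molecules at ωB97M-V/def2-TZVP//B3LYP-D3(BJ)/def2-SVP in the gas phase of the 3-pyridyl member lies 2.2 kcal/mol above that of the 2-pyridyl member. Now the size of that gap: the blind forecast of 1.5 kcal/mol for the gap by which the 2-pyridyl member would lie below the other, both barriers taken in electronic energy above the separated molecules at ωB97M-V/def2-TZVP//B3LYP-D3(BJ)/def2-SVP in the gas phase, came out 0.7 kcal/mol too small, which counts as a hit.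

Turn next to each transition state, one bond at a time. Bond orders are Wiberg bond orders in the IAO basis, at B3LYP-D3(BJ)/def2-SVP. The pyridyl group sits on C1. The bond to ask about is N5-C1, with N9-C8 at the terminal carbon beside it. Where do these two stand in each member? At the transition state of the 3-pyridyl member, N9-C8 is further along than N5-C1, and at the transition state of the 2-pyridyl member, N9-C8 is further along than N5-C1. And the place on the path? The transition state is early in both members. Set the two members side by side, and the two members are about the same in the mean share of their change in bond order that the two forming bonds have made, the share of its change in bond order that N9-C8 has made, the share of its change in bond order that N5-C1 has made and the synchronicity, all at the transition state.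

Where does the step end? The reaction energy in electronic energy between the separate, relaxed molecules of the two sides at ωB97M-V/def2-TZVP//B3LYP-D3(BJ)/def2-SVP in the gas phase for the 2-pyridyl member, -67.2 kcal/mol, is lower than that for the 3-pyridyl member, -64.2 kcal/mol. Last, a second pair of barriers: the barrier in electronic energy above the separated molecules at B3LYP-D3(BJ)/def2-SVP in the gas phase for the 3-pyridyl member, 5.9 kcal/mol, is higher than that for the 2-pyridyl member, 4.2 kcal/mol.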